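`[CH:6]#[N+:4][CH2-:5].COc1cccc(C[C:9]#[CH:3])c1`

Two bonds have to be made: C6-C3 and C5-C9. I mark none as broken. Here is the whole change, as drawn: `[CH:6]#[N+:4][CH2-:5].COc1cccc(C[C:9]#[CH:3])c1>>COc1cccc(C[C:9]2=[CH:3][CH:6]=[N:4][CH2:5]2)c1`. I read the left side. In `[CH:6]#[N+:4][CH2-:5]`, C6 and C5 are the two ends, with N4 between them. N4 carries a formal plus charge. C5 carries a formal minus charge. C6 holds one hydrogen, and C5 holds two. In `COc1cccc(C[C:9]#[CH:3])c1`, C3 is the terminal alkyne carbon. C9 is the inner alkyne carbon, and it carries a methylene link to a benzene ring with a methoxy group.

Now the right side. C6 bonds to C3. C5 bonds to C9. That joins the two partners at both ends. The product, `COc1cccc(C[C:9]2=[CH:3][CH:6]=[N:4][CH2:5]2)c1`, holds a new five-membered ring. Both formal charges are gone there. C3-C9 drops to a double bond, and so does N4-C6. C3 keeps its hydrogen and C9 keeps its methylene link. No hydrogen moves. The benzene ring and the methoxy group stand as they were.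

The step drawn here, read from left to right, is a 1,3-dipolar cycloaddition of a nitrile ylide to an alkyne.

I need a common footing for the numbers. Energies are given in electronic energy at B3LYP-D3(BJ)/def2-SVP in the gas phase and a barrier is counted from the complex of the two partners, unless something else is named. Charges are IAO charges and bond orders are Wiberg bond orders in the IAO basis.

I follow the path from the reactant end. I watch C6 and C3, then C5 and C9. The point at 26% of the stretch of the path in which the bonds change has an electronic energy at B3LYP-D3(BJ)/def2-SVP in the gas phase of 13.0 kcal/mol above the complex of the two partners, with 2.44 Å for C6-C3 (bond order 0.22), 2.47 Å for C5-C9 (0.20).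

Where does the transition state lie? The transition state is reached at 27% of the stretch of the path in which the bonds change. The climb to it comes out as a 13.1 kcal/mol barrier at B3LYP-D3(BJ)/def2-SVP in the gas phase, in electronic energy, above the complex of the two partners. Beside it stands a 14.5 kcal/mol barrier at ωB97M-V/def2-TZVP//B3LYP-D3(BJ)/def2-SVP in the gas phase, in electronic energy, above the complex of the two partners.

How far have the two forming bonds got there? At the transition state the two forming bonds stand, on average, at 21% of their change in bond order; under 40% counts as early and over 60% as late, so it is early; the per cent of the stretch measures something else, the place on the way. Which of C5-C9 and C6-C3 has come further at that point? At the transition state, C5-C9 and C6-C3 are about equally far along. Do the two change together along the path, or one after the other? Along the path C5-C9 and C6-C3 change together. At what point is each of them half changed? C6-C3 is half changed at 50% of the stretch of the path in which the bonds change, and C5-C9 is half changed at 48% of that stretch.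

I note the shape of the path. The path runs in one stage.

I go on to C6 and C3 once more, and to C5 and C9. The point at 96% of the stretch of the path in which the bonds change has an electronic energy at B3LYP-D3(BJ)/def2-SVP in the gas phase of 71.7 kcal/mol below the complex of the two partners, with 1.63 Å for C6-C3 (bond order 1.01), 1.65 Å for C5-C9 (0.96). The path goes on beyond the point at 96% of that stretch: the energy there is still 15.0 kcal/mol above the minimum at the product end of the path. The calculation gives a reaction energy of -86.7 kcal/mol at B3LYP-D3(BJ)/def2-SVP in the gas phase, in electronic energy, between the minima at the two ends of the path.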